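`CC(=O)[C:8]#[N+:4][O-:6].O=C[CH:5]=[CH2:7]`

Two bonds have to be made in this cycloaddition, C8-C7 and O6-C5, and none is broken outright. The reaction is `CC(=O)[C:8]#[N+:4][O-:6].O=C[CH:5]=[CH2:7]>>CC(=O)[C:8]1=[N:4][O:6][C@@H:5](C=O)[CH2:7]1`. In the nitrile oxide `CC(=O)[C:8]#[N+:4][O-:6]`, C8 carries an acetyl group and is drawn with a triple bond to N4, which in turn holds the formally negative O6. In the alkene `O=C[CH:5]=[CH2:7]`, C5 bears the formyl group and C7 is the unsubstituted methylene end. In the product `CC(=O)[C:8]1=[N:4][O:6][C@@H:5](C=O)[CH2:7]1` the atoms C8, N4, O6, C5 and C7 make up a five-membered ring. C8-N4 drops to a double bond, and C7-C5 drops to a single bond. The formyl group ends up on the ring carbon next to oxygen.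

The drawn structures leave several matters open. Where on the path does the energy maximum lie? How high is it? Do the two new bonds close in step, or does one of them trail the other? These questions are taken in turn along the computed path, from the reactant end to the product end.

Two conventions are needed for what comes next. For the energies, unless something else is named, an energy here is an electronic energy at B3LYP-D3(BJ)/def2-SVP in the gas phase, and a barrier is counted from the complex of the two partners. For the bonding, by bond order is meant the Wiberg bond order in the IAO basis, by charge the IAO charge.

The place to look on the way up is the pair of gaps that the new bonds must span, one between carbon atoms and one between oxygen and carbon. In the calculation, 26% into the stretch of the path in which the bonds change, the electronic energy at B3LYP-D3(BJ)/def2-SVP in the gas phase stands at 11.8 kcal/mol above the complex of the two partners; C8-C7 is 2.24 Å long (bond order 0.24), O6-C5 is 2.50 Å long (0.12).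

As to the location of the saddle point, the transition state comes at 32% of the stretch of the path in which the bonds change. By the same measure, judged by how far the bond changes have come, the transition state is early. At the saddle point the reacting atoms form a ring of five atoms. The height of the climb comes out as a 12.1 kcal/mol barrier in electronic energy above the complex of the two partners at B3LYP-D3(BJ)/def2-SVP in the gas phase. A single-point evaluation on the same geometries yields a 15.8 kcal/mol barrier in electronic energy above the complex of the two partners at ωB97M-V/def2-TZVP//B3LYP-D3(BJ)/def2-SVP in the gas phase.

Beyond the maximum, the matter of interest is how the two contacts stand once the energy has passed beneath that of the starting complex. On the product side, 76% into the stretch of the path in which the bonds change, the electronic energy at B3LYP-D3(BJ)/def2-SVP in the gas phase stands at 10.9 kcal/mol below the complex of the two partners; C8-C7 is 1.59 Å long (bond order 0.91), O6-C5 is 1.97 Å long (0.59).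

What remains is the question of sequence, which a review of a single case can settle only for this pair of reactants and at the geometry level used. The computed path has its own measure for it, the point at which each bond has completed the midpoint of its change. For the carbon-carbon contact, C8-C7 reaches half of its change at 42% of the stretch of the path in which the bonds change. For the oxygen-carbon contact, O6-C5 reaches half of its change at 63% of that stretch. On the form of the process, along the path the bonds change in one stage, and along the path O6-C5 lags behind C8-C7.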